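The two partners are drawn as `CC[N+:1](=[CH2:6])[O-:7]` and `c1coc([C:9]#[CH:4])c1`. One partner is a nitrone: an ethyl group sits on N1, which carries the formal positive charge, the methylene end C6 is double-bonded to N1 and bears two hydrogens and no other group, and O7 carries the formal negative charge. The other partner is a terminal alkyne: C4 bears one hydrogen, and C9 bears a furan ring attached through its carbon next to the ring oxygen. C6 and O7 are the two ends of the three-atom unit, and C4 and C9 are the two ends of the triple bond. Each end of the nitrone can meet either alkyne carbon, and that gives two ways of closing a five-membered ring.

The path named substituted carbon at oxygen is drawn as `CC[N+:1](=[CH2:6])[O-:7].c1coc([C:9]#[CH:4])c1>>CC[N:1]1[CH2:6][CH:4]=[C:9](c2ccco2)[O:7]1`: C6-C4 forms, O7-C9 forms, and the product `CC[N:1]1[CH2:6][CH:4]=[C:9](c2ccco2)[O:7]1` has the furan ring on the ring carbon bonded to O7. The path named substituted carbon at carbon is drawn as `CC[N+:1](=[CH2:6])[O-:7].c1coc([C:9]#[CH:4])c1>>CC[N:1]1[CH2:6][C:9](c2ccco2)=[CH:4][O:7]1`: C6-C9 forms, O7-C4 forms, and the product `CC[N:1]1[CH2:6][C:9](c2ccco2)=[CH:4][O:7]1` has the furan ring on the ring carbon bonded to C6. In both products C6-N1 drops to a single bond, the former triple bond between C4 and C9 is drawn as a ring double bond, and the formal charges on N1 and O7 are gone.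

The forecaster reasoned that the choice between the two pairings would rest on which alkyne carbon each nitrone end preferred. It thought that the conjugating furan ring would polarise the triple bond and leave the terminal C4 as the more electron-poor and more accessible site, but this polarity is probably mistaken, since a donor furan ring should make C4 the more electron-rich alkyne carbon. The forecaster mistook the carbon C6 for the nucleophilic end, which in a nitrone is the oxygen, and so reasoned that C6 should seek C4 and that O7 should then close onto C9. The furan ring was thought to reinforce this pairing as a donor. The rival pairing would set C6 on the internal carbon and O7 on the terminal carbon, and the forecaster expected that this would raise the barrier. The forecaster expected that the substituted carbon at oxygen path would have the lower barrier, and it guessed a figure for the gap between the two.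

Energies are given in electronic energy at ωB97M-V/def2-TZVP//B3LYP-D3(BJ)/def2-SVP in the gas phase and a barrier is counted from the separated molecules, unless something else is named. The blind forecast that the substituted carbon at oxygen path would have the lower barrier does not hold: the barrier in electronic energy above the separated molecules at ωB97M-V/def2-TZVP//B3LYP-D3(BJ)/def2-SVP in the gas phase on the substituted carbon at oxygen path, 13.3 kcal/mol, is higher than that on the substituted carbon at carbon path, 10.9 kcal/mol. As for the size of the gap, the blind forecast of 2.0 kcal/mol for the gap by which the substituted carbon at oxygen path would lie below the other, both barriers taken in electronic energy above the separated molecules at ωB97M-V/def2-TZVP//B3LYP-D3(BJ)/def2-SVP in the gas phase, came out 4.4 kcal/mol too large.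

Now to the saddle points themselves. On both paths the reacting atoms form a ring of five atoms at the transition state, made up of C6, N1, O7 and the two alkyne carbons. How far has each new bond come at that point? The bond orders are of Wiberg's kind, in the IAO basis and the charges are IAO charges, at B3LYP-D3(BJ)/def2-SVP. The transition state is early in both paths. C6-C4 stands at 38% of its change in bond order at the transition state of the substituted carbon at oxygen path, and O7-C9 stands at 21% of its change in bond order. At the transition state of the substituted carbon at oxygen path, C6-C4 is further along than O7-C9. For the rival pairing, C6-C9 stands at 31% of its change in bond order at the transition state of the substituted carbon at carbon path, and O7-C4 stands at 31% of its change in bond order. At the transition state of the substituted carbon at carbon path, O7-C4 and C6-C9 are about equally far along.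

The substituted carbon at carbon path is favoured over the substituted carbon at oxygen path, of the paths computed. In the calculation, the barrier in electronic energy above the separated molecules at ωB97M-V/def2-TZVP//B3LYP-D3(BJ)/def2-SVP in the gas phase of the substituted carbon at carbon path lies 2.4 kcal/mol below that of the substituted carbon at oxygen path.

Do the charges set the two saddle points apart? At the methylene end, the charge on C6 at the transition state of the substituted carbon at oxygen path, -0.19 e, and that at the transition state of the substituted carbon at carbon path, -0.18 e, are about the same. The alkyne carbons come next, with C4 with a charge of -0.23 e at the transition state of the substituted carbon at oxygen path and C9 with a charge of -0.01 e. The counterpart structure has C4 with a charge of -0.14 e at the transition state of the substituted carbon at carbon path and C9 with a charge of -0.12 e. The oxygen end of the nitrone shows O7 with a charge of -0.44 e at the transition state of the substituted carbon at oxygen path, next to O7 with a charge of -0.42 e at the transition state of the substituted carbon at carbon path.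

Turning from the saddle points to the products, the reaction energy in electronic energy between the separate, relaxed molecules of the two sides at ωB97M-V/def2-TZVP//B3LYP-D3(BJ)/def2-SVP in the gas phase on the substituted carbon at oxygen path, -52.9 kcal/mol, and that on the substituted carbon at carbon path, -52.9 kcal/mol, are about the same. A second pair of barriers stands beside the first. The barrier in electronic energy above the separated molecules at B3LYP-D3(BJ)/def2-SVP in the gas phase on the substituted carbon at oxygen path, 6.9 kcal/mol, and that on the substituted carbon at carbon path, 5.9 kcal/mol, are about the same.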